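`N#C[C:9]1=[C:7](c2ccccn2)[O:5][C:4](=[O:1])[C:8]1=[O:10]`

Take the drawing first, class, and read off what sits around the reacting atoms. You are looking at a five-membered ring. C4 carries O1 as a carbonyl group, and it sits between the ring oxygen O5 and C8. C8 carries O10 as a second carbonyl group. Next to C8 stands C9, which bears the cyano group, and C7 bears a pyridine ring. A double bond joins C7 and C9, and O5 links C7 back to C4.

Here is the step as drawn: `N#C[C:9]1=[C:7](c2ccccn2)[O:5][C:4](=[O:1])[C:8]1=[O:10]>>N#C[C:9]([C:7](c1ccccn1)=[O:5])=[C:8]=[O:10].[C-:4]#[O+:1]`. The step drawn here, read from left to right, is a loss of carbon monoxide from a furan-2,3-dione to an alpha-oxoketene.

Two bonds break, O5-C4 and C4-C8, and C4 leaves with O1 as carbon monoxide. In what remains, O5-C7 rises to a double bond, C8-C9 rises to a double bond, and C9-C7 drops to a single bond; in the carbon monoxide, C4-O1 rises to a triple bond.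

What would you forecast from that drawing alone? The forecaster reasoned that lone-pair donation from O5 into the double bond would leave O5-C4 readier to stretch, so that O5-C4 would change before C4-C8. The forecaster expected both bonds to pass through a single transition state with no intermediate. The forecaster pictured a homolysis-like fragmentation of two sigma bonds and judged the barrier from that. The forecaster argued that both ring bonds would need considerable stretching before the ketene formed, which should make the transition state central.

Fix the terms before you walk the path. The setting, unless another is named: electronic energy, B3LYP-D3(BJ)/def2-SVP, the gas phase, with a barrier measured from the minimum at the reactant end of the path. The bond orders are of Wiberg's kind, in the IAO basis.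

Now watch C4 and its two ring neighbours, O5 and C8. 25% into the stretch of the path in which the bonds change, the electronic energy at B3LYP-D3(BJ)/def2-SVP in the gas phase stands at 21.9 kcal/mol above the minimum at the reactant end of the path; O5-C4 is 1.84 Å long (bond order 0.48), C4-C8 is 1.76 Å long (0.70).

Do the bonds at C4 change together or one after the other? The blind forecast that O5-C4 would change before C4-C8 along the path holds: along the path O5-C4 changes before C4-C8. O5-C4 reaches half of its change at 25% of the stretch of the path in which the bonds change, and C4-C8 reaches half of its change at 44% of that stretch.

How many stages does the path run in? The blind forecast that the path would run in one stage holds: the path runs in one stage.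

Where does the transition state lie? The transition state comes at 56% of the stretch of the path in which the bonds change. On its position: the blind forecast that the transition state would be central does not hold: the two breaking bonds have made 74% of their change in bond order at the transition state, on average: by that measure (under 40% early, over 60% late) it is late; where it lies on the way, in per cent of the stretch, is another measure.

How high is the climb? The calculation gives a barrier of 28.8 kcal/mol in electronic energy above the minimum at the reactant end of the path at ωB97M-V/def2-TZVP//B3LYP-D3(BJ)/def2-SVP in the gas phase. For the path itself, the calculation has a barrier of 30.7 kcal/mol in electronic energy above the minimum at the reactant end of the path at B3LYP-D3(BJ)/def2-SVP in the gas phase. The blind forecast of 30.0 kcal/mol for the barrier in electronic energy above the minimum at the reactant end of the path at B3LYP-D3(BJ)/def2-SVP in the gas phase lies 0.7 kcal/mol under the calculated value and counts as a hit.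

Beyond the transition state, stay with C4 and the atoms O5 and C8. 98% into the stretch of the path in which the bonds change, the electronic energy at B3LYP-D3(BJ)/def2-SVP in the gas phase stands at 27.2 kcal/mol above the minimum at the reactant end of the path; O5-C4 is 2.49 Å long (bond order 0.07), C4-C8 is 2.70 Å long (0.05). The path goes on beyond the point at 98% of that stretch: the energy there is still 6.5 kcal/mol above the minimum at the product end of the path. The step has a 20.7 kcal/mol reaction energy in electronic energy between the minima at the two ends of the path at B3LYP-D3(BJ)/def2-SVP in the gas phase. This step's reaction energy is better taken from ωB97M-V/def2-TZVP, which on the same geometries gives +12.8 kcal/mol.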